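The bonds to track in `Oc1ccc(/[CH:4]=[CH:1]\[O:9][CH2:8][CH:7]=[CH2:2])cc1>>Oc1ccc([C@@H:4]([CH2:2][CH:7]=[CH2:8])[CH:1]=[O:9])cc1` are C4-C2 and O9-C8. The step drawn here, read from left to right, is a Claisen-type [3,3]-sigmatropic rearrangement of an allyl vinyl or allyl aryl ether, sulfide or amine. The left side is a phenol: para to the hydroxyl group the ring carries C4, which bears one hydrogen and is doubly bonded to C1. C1 bears one hydrogen and O9, and the aryl ring and O9 stand cis across that double bond. O9 holds an allyl group, with C8 as the methylene on oxygen, C7 as the middle carbon with its hydrogen, and C2 as the methylene end of the alkene. The right side is an aldehyde, with C1 as the carbonyl carbon and O9 as its oxygen, and it also carries a terminal alkene, with C8 now the methylene end. C4-C2 forms, joining the two ends of the six-atom chain, and O9-C8 breaks at the centre of it. C1-O9 rises to a double bond and C8-C7 rises to a double bond; C4-C1 drops to a single bond and C7-C2 drops to a single bond. C4 ends up with four different groups, the aryl ring, a hydrogen, C1 and C2, and the product is drawn as one enantiomer at that stereocentre. Electronic energies in the gas phase are used throughout; reaction energies are differences between the reactant and the product, each at its lowest located minimum; one set of geometries, optimised at B3LYP-D3(BJ)/def2-SVP, serves both levels. At M06-2X/def2-TZVP this step's reaction energy is -13.7 kcal/mol; at ωB97M-V/def2-TZVP it is -16.8 kcal/mol; the shift is -3.1 kcal/mol. Among the 2,197 steps counted for this class, the same change of level shifts the reaction energy by -2.6 kcal/mol in the median, by -3.4 kcal/mol to -1.4 kcal/mol in eight of ten; this step, one of those counted, lies inside that span. For a further step in this class, take 2.6 kcal/mol off its reaction energy at M06-2X/def2-TZVP to estimate the one at ωB97M-V/def2-TZVP, with a margin of 1.2 kcal/mol, that span's farthest reach from its median; it is the shift's spread that the margin measures: how near either level comes to the true value is another matter. For this step the rule yields -13.7 kcal/mol less 2.6 kcal/mol, that is -16.3 kcal/mol; at ωB97M-V/def2-TZVP the calculation gives -16.8 kcal/mol, 0.5 kcal/mol away, inside the margin.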